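Start with what the drawing shows. The reactant `C[O:9][CH:1](N)/[C:3](N)=[N:5]/O` is an open chain. C1 carries a hydrogen, an amino group and the methoxy oxygen O9. Its neighbour C3 carries a second amino group and is doubly bonded to N5, and N5 bears a hydroxyl group. The product `C[O:9][C:3]1(N)[N:5](O)[CH:1]1N` is a three-membered ring made of C1, C3 and N5. To get there, C1-N5 forms, C3-O9 forms and C1-O9 breaks. The methoxy group thus moves from one carbon to the next while the nitrogen closes onto the carbon it has left. C1, C3, N5 and O9 are the four reacting atoms, and they make up the ring of four atoms at the transition state.

What would one expect from these structures alone? The forecaster reasoned that the lone pair of the amino group on C1 could support positive charge on that carbon as the methoxy oxygen departs. It therefore expected C1-O9 to change before C1-N5. The forecaster pictured the nitrogen closing onto C1 while the oxygen leaves, and it expected the oxygen to be captured by C3 only beyond the transition state. The pass over the hill should on this reasoning run in two stages, ring closure and then capture. The forecaster judged that a small ring built from an open chain would cost energy, and it expected no help for separated charge in a medium free of solvent. From this it expected a high barrier and a late transition state.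

Now to the computed path, taken from the reactant end. Two conventions come in here: energies are given in electronic energy at B3LYP-D3(BJ)/def2-SVP in the gas phase, unless something else is named, and a barrier is counted from the minimum at the reactant end of the path, and charges are IAO charges and bond orders are Wiberg bond orders in the IAO basis.

The place to look on the way up is the methoxy oxygen, which sits between its old carbon and its new one. In the calculation, at 25% of the stretch of the path in which the bonds change the electronic energy at B3LYP-D3(BJ)/def2-SVP in the gas phase is 43.2 kcal/mol above the minimum at the reactant end of the path, with C1-N5 at 2.30 Å (bond order 0.01), C3-O9 at 2.07 Å (0.14), C1-O9 at 2.15 Å (0.36).

Next, look again at the same three contacts close to the top of the hill, with an eye on the gap between the nitrogen and C1. There, at 50% of that stretch the energy is 59.6 kcal/mol, with C1-N5 at 2.20 Å (bond order 0.24), C3-O9 at 1.53 Å (0.72), C1-O9 at 2.41 Å (0.08).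

Where exactly is the top? In the optimised path the transition state lies at 47% of the stretch of the path in which the bonds change. On the location of the saddle point: the blind forecast that the transition state would be late does not hold: judged by how far the bond changes have come, the transition state is central.

Which of the bonds at C1 moves ahead of the other? The forecast that C1-O9 would change before C1-N5 along the path holds: along the path C1-N5 lags behind C1-O9. Where does the new carbon-oxygen bond come in this sequence? Along the path C3-O9 lags behind C1-O9, and along the path C1-N5 lags behind C3-O9. The forecast that the ring would close first, with C3 capturing the oxygen only beyond the transition state, does not hold.

As for how the whole pass is divided up, the blind forecast that the path would run in two stages does not hold: along the path the bonds change in one stage.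

That leaves the height of the hill. The path's own summit corresponds to a barrier of 59.8 kcal/mol in electronic energy above the minimum at the reactant end of the path at B3LYP-D3(BJ)/def2-SVP in the gas phase. Single points on the same geometries give a barrier of 63.2 kcal/mol in electronic energy above the minimum at the reactant end of the path at ωB97M-V/def2-TZVP//B3LYP-D3(BJ)/def2-SVP in the gas phase. Regarding the height, the blind forecast of 45.0 kcal/mol for the barrier in electronic energy above the minimum at the reactant end of the path at B3LYP-D3(BJ)/def2-SVP in the gas phase came out 14.8 kcal/mol too low.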